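The same peroxy acid, `N#Cc1ccc([C:6](=[O:5])[O:4][OH:8])cc1`, with a cyano group on its ring, meets two alkenes, `C/[CH:3]=[CH:10]/C` and `C/[CH:3]=[CH:10]/Br`. Both carry a methyl group on C3. C10 carries a methyl group in the methyl member and a bromine atom in the bromo member, and nothing else differs.

The two reactions are drawn as `C/[CH:3]=[CH:10]/C.N#Cc1ccc([C:6](=[O:5])[O:4][OH:8])cc1>>C[C@@H:3]1[C@@H:10](C)[O:8]1.N#Cc1ccc([C:6]([OH:5])=[O:4])cc1` and `C/[CH:3]=[CH:10]/Br.N#Cc1ccc([C:6](=[O:5])[O:4][OH:8])cc1>>C[C@H:3]1[C@H:10](Br)[O:8]1.N#Cc1ccc([C:6]([OH:5])=[O:4])cc1`. C3-O8 and C10-O8 form, O8-O4 breaks, O8-H8 breaks and H8-O5 forms. The drawn product on the alkene side is a three-membered ring holding one oxygen. The changed group stands directly on C10, an atom that gains a bond to O8.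

What should the swap do to the barrier? The forecaster reasoned that the alkene donates its pi electrons into the antibonding orbital of the oxygen-oxygen bond. It reasoned that a double bond with two methyl groups would be comparatively electron rich. The forecaster argued that bromine would pull electrons away by induction, and that its lone pairs would give too little back. The forecaster expected a less nucleophilic double bond in the bromo member and so a lower barrier for the methyl member. The forecaster guessed a size for that gap as well.

What follows is electronic energy at ωB97M-V/def2-TZVP on geometries from B3LYP-D3(BJ)/def2-SVP in the gas phase, with each barrier counted from the separated molecules, wherever nothing else is named. The blind forecast that the methyl member would have the lower barrier holds: the barrier in electronic energy above the separated molecules at ωB97M-V/def2-TZVP//B3LYP-D3(BJ)/def2-SVP in the gas phase for the bromo member, 23.8 kcal/mol, is higher than that for the methyl member, 18.2 kcal/mol. As for the size of the gap, the blind forecast of 4.0 kcal/mol for the gap by which the methyl member would lie below the other, both barriers taken in electronic energy above the separated molecules at ωB97M-V/def2-TZVP//B3LYP-D3(BJ)/def2-SVP in the gas phase, came out 1.6 kcal/mol too small, which counts as a hit. With bromine on C10 in place of the methyl group, the barrier in electronic energy above the separated molecules at ωB97M-V/def2-TZVP//B3LYP-D3(BJ)/def2-SVP in the gas phase of the bromo member lies 5.6 kcal/mol above that of the methyl member.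

How does the transition state look around the changed atom? The bond orders are of Wiberg's kind, in the IAO basis and the charges are IAO charges, at B3LYP-D3(BJ)/def2-SVP. The bond on that atom is C10-O8. At the transition state of the methyl member, C10-O8 is further along than O8-H8, and at the transition state of the bromo member, O8-H8 is less advanced than C10-O8. Set against the breaking O8-O4, at the transition state of the bromo member, C10-O8 is less advanced than O8-O4.

Next is C3-O8, on the neighbouring carbon. C10-O8 and C3-O8 are about equally far along at the transition state of the methyl member. At the transition state of the methyl member, O8-H8 is less advanced than C3-O8, and at the transition state of the bromo member, O8-H8 is less advanced than C3-O8.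

Then come the bonds of the peroxy group and the moving hydrogen. At the transition state of the methyl member, O8-O4 is further along than H8-O5, and O8-O4 is further along than H8-O5 at the transition state of the bromo member. O8-O4 is further along than O8-H8 at the transition state of the methyl member, and at the transition state of the bromo member, O8-H8 is less advanced than O8-O4. Along the path as a whole, the transition state is early in both members. The two members are about the same in the mean share of their change in bond order that the several forming and breaking bonds have made, the charge on O8, the charge on H8, the charge on O4, the charge on O5 and the synchronicity, all at the transition state.

Where do the two members part? On the alkene carbons. The charge on C10 at the transition state of the bromo member, -0.16 e, is more negative than that at the transition state of the methyl member, -0.03 e. On the neighbouring carbon, the charge on C3 at the transition state of the bromo member, -0.01 e, is more positive than that at the transition state of the methyl member, -0.04 e.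

Where does the step end? The reaction energy in electronic energy between the separate, relaxed molecules of the two sides at ωB97M-V/def2-TZVP//B3LYP-D3(BJ)/def2-SVP in the gas phase for the methyl member, -53.6 kcal/mol, and that for the bromo member, -52.7 kcal/mol, are about the same. A second pair of barriers stands beside the first: the barrier in electronic energy above the separated molecules at B3LYP-D3(BJ)/def2-SVP in the gas phase for the methyl member, 7.8 kcal/mol, is lower than that for the bromo member, 12.5 kcal/mol.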